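Start with the groups at the two reacting carbons in `CCO[CH2:8][C:7][N:6](C)C>>CCO/[CH:8]=[CH:7]/[N:6](C)C`. The step drawn here, read from left to right, is a 1,2-shift of hydrogen in a singlet carbene. What sits on C7 on the left? It is the carbene carbon: it carries no hydrogen, only C8 and the nitrogen N6 of a dimethylamino group. And on C8? You find an ethoxy group, bound through its oxygen, and two hydrogens, one of them H8. What is the molecule on the right? It is an alkene with C7 and C8 as its two alkene carbons: the dimethylamino group stands on C7, the ethoxy group on C8, and each carbon carries one hydrogen. Which bonds change? The C8-H8 bond breaks and the new bond H8-C7 forms, as H8 passes from C8 to C7. C8-C7, drawn single on the left, rises to a double bond on the right.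

Each reaction energy is taken between the reactant and the product, each at its lowest located minimum; both levels are run on one set of geometries, from B3LYP-D3(BJ)/def2-SVP; the energies are electronic, in the gas phase. From B3LYP-D3(BJ)/def2-SVP to ωB97M-V/def2-TZVP this step's reaction energy goes from -33.4 kcal/mol to -30.7 kcal/mol: a shift of +2.7 kcal/mol. For this class (117 counted steps), the shift has a median of +3.7 kcal/mol, eight of ten from +2.6 kcal/mol to +5.4 kcal/mol; this step, one of those counted, lies inside that span. With a further step of this class in hand, the reaction energy at ωB97M-V/def2-TZVP is estimated as the one at B3LYP-D3(BJ)/def2-SVP plus 3.7 kcal/mol, allowing 1.7 kcal/mol, that span's farthest reach from its median; that margin is on the change of level alone. This step by the rule: -33.4 kcal/mol plus 3.7 kcal/mol comes to -29.7 kcal/mol; at ωB97M-V/def2-TZVP the calculation gives -30.7 kcal/mol, a gap of 1.0 kcal/mol, inside the margin.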